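Two bonds have to be made in `C/[CH:5]=[N+:7](/C)[O-:4].FC(F)C[C:2]#[CH:1]>>C[C@@H:5]1[N:7](C)[O:4][C:2](CC(F)F)=[CH:1]1`: C5-C1 and O4-C2. The drawing shows none that breaks outright. What else has to change? On the left, C5 is doubly bonded to N7 and carries a methyl group and a hydrogen. N7 carries a second methyl group and the formal positive charge, and O4, bonded to N7, carries the formal negative charge. In the other molecule C1 is the terminal carbon of the triple bond, and C2 bears the difluoroethyl chain. Reading across, C5-N7 drops to a single bond, and C1-C2 is drawn triple on the left and double on the right. In the product, C5, N7, O4, C2 and C1 stand in a five-membered ring.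

The step drawn here, read from left to right, is a 1,3-dipolar cycloaddition of a nitrone to an alkyne.

Before any energy can be weighed, a sceptic asks where the structures come from. The saddle point and the minima on both sides were optimised at B3LYP-D3(BJ)/def2-SVP in gas phase. At the saddle point the reacting atoms form a ring of five atoms. Every further level below is a single point on those structures. Three things remain open. How high is the barrier at the geometry's own level? How far does that number differ at each further level? And what becomes of the reaction energy?

From here on, unless the sentence names something else, read every energy as electronic energy at B3LYP-D3(BJ)/def2-SVP in the gas phase and every barrier as measured from the separated molecules. The geometry's own level gives a barrier of 5.2 kcal/mol above the separated molecules, in electronic energy at B3LYP-D3(BJ)/def2-SVP in the gas phase. For the whole step it gives a reaction energy that comes to -50.9 kcal/mol between the separate, relaxed molecules of the two sides, in electronic energy at B3LYP-D3(BJ)/def2-SVP in the gas phase.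

Is that barrier tied to its level? A single point on the same structures yields a barrier of 12.0 kcal/mol above the separated molecules, in electronic energy at B3LYP/6-31G(d)//B3LYP-D3(BJ)/def2-SVP in the gas phase. The step as a whole comes out with a reaction energy that comes to -46.4 kcal/mol between the separate, relaxed molecules of the two sides, in electronic energy at B3LYP/6-31G(d)//B3LYP-D3(BJ)/def2-SVP in the gas phase. How large is the shift? Set against B3LYP-D3(BJ)/def2-SVP, B3LYP/6-31G(d)//B3LYP-D3(BJ)/def2-SVP raises the barrier, counted from the separated molecules, by 6.8 kcal/mol; both barriers are in electronic energy in the gas phase.

What happens when the basis set changes and the name of the functional stays? The saddle point now stands at a barrier of 11.4 kcal/mol above the separated molecules, in electronic energy at B3LYP-D3(BJ)/def2-TZVP//B3LYP-D3(BJ)/def2-SVP in the gas phase. For the whole step there is a reaction energy that comes to -43.0 kcal/mol between the separate, relaxed molecules of the two sides, in electronic energy at B3LYP-D3(BJ)/def2-TZVP//B3LYP-D3(BJ)/def2-SVP in the gas phase. Set against B3LYP-D3(BJ)/def2-SVP, B3LYP-D3(BJ)/def2-TZVP//B3LYP-D3(BJ)/def2-SVP raises the barrier, counted from the separated molecules, by 6.2 kcal/mol; both barriers are in electronic energy in the gas phase.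

Two further levels remain to be asked. With M06-2X/def2-TZVP the calculation arrives at a barrier of 12.7 kcal/mol above the separated molecules, in electronic energy at M06-2X/def2-TZVP//B3LYP-D3(BJ)/def2-SVP in the gas phase. The step as a whole carries a reaction energy that comes to -48.3 kcal/mol between the separate, relaxed molecules of the two sides, in electronic energy at M06-2X/def2-TZVP//B3LYP-D3(BJ)/def2-SVP in the gas phase. Set against B3LYP-D3(BJ)/def2-SVP, M06-2X/def2-TZVP//B3LYP-D3(BJ)/def2-SVP raises the barrier, counted from the separated molecules, by 7.5 kcal/mol; both barriers are in electronic energy in the gas phase.

The final single point returns a barrier of 11.4 kcal/mol above the separated molecules, in electronic energy at ωB97M-V/def2-TZVP//B3LYP-D3(BJ)/def2-SVP in the gas phase. Across the step stands a reaction energy that comes to -51.2 kcal/mol between the separate, relaxed molecules of the two sides, in electronic energy at ωB97M-V/def2-TZVP//B3LYP-D3(BJ)/def2-SVP in the gas phase. Set against B3LYP-D3(BJ)/def2-SVP, ωB97M-V/def2-TZVP//B3LYP-D3(BJ)/def2-SVP raises the barrier, counted from the separated molecules, by 6.2 kcal/mol; both barriers are in electronic energy in the gas phase.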